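In `C[C:4](=[O:6])[N:9](C)[Si:5](C)(C)C1OCCO1>>C/[C:4]([O:6][Si:5](C)(C)C1OCCO1)=[N:9]\C`, one bond has to be made, Si5-O6, and one has to be broken, Si5-N9. Two other bonds change their order in the same step: N9-C4 rises to a double bond and C4-O6 drops to a single bond. The reactant is a tertiary amide. C4 carries a methyl group, N9 and the carbonyl oxygen O6, while N9 carries C4, a methyl group and the silicon atom Si5. Si5 has four neighbours: N9, two methyl groups and a dioxolane ring attached through carbon. The dioxolane ring has five members, two oxygen atoms and three carbon atoms. Its point of attachment is the carbon between the two ring oxygen atoms.

Read along the chain of labelled atoms, the reactant runs Si5, N9, C4, O6, and Si5 and O6 stand three bonds apart. The step carries the whole silyl group, with its two methyl groups and its ring, from N9 to O6. Nothing enters or leaves: one molecule goes in, one comes out, and the product is an isomer of the reactant. No hydrogen atom changes its place, and the ring keeps all its bonds.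

The product is a silyl imidate. N9 now has two neighbours, C4 and its methyl group, where it had three. O6 has two neighbours, C4 and Si5, where it had one. Si5 keeps four neighbours and C4 keeps three. The carbon-oxygen double bond of the reactant gives way to a carbon-nitrogen double bond in the product. That double bond is drawn with a defined geometry: the methyl group on N9 stands on the same side as the methyl group on C4, across from O6. How high is the barrier to this migration?

Energies are electronic, at B3LYP-D3(BJ)/def2-SVP; the barrier is counted from the minimum at the reactant end of the path; each number in a solvent rests on single points at the gas-phase geometries and is set against the gas phase; 0.5 kcal/mol or less counts as about the same. For this migration the calculation finds a barrier of 16.4 kcal/mol in the gas phase. For acetonitrile, the conductor-like model raises the barrier by 1.1 kcal/mol; SMD raises it by 0.7 kcal/mol. For toluene, the conductor-like model raises the barrier by 0.6 kcal/mol; SMD raises it by 0.3 kcal/mol: the second counts as about the same as in the gas phase. In the conductor-like model the barrier comes out about the same in acetonitrile and in toluene: 0.5 kcal/mol apart. By charge is meant the IAO charge. The labelled atoms are Si5, the silicon of the silyl group, N9, the amide nitrogen, C4, the carbonyl carbon, and O6, the carbonyl oxygen; at them Si5-O6 forms, Si5-N9 breaks, N9-C4 rises to a double bond and C4-O6 drops to a single bond. Signs aside, the labelled atoms bear about as much charge at the transition state as at the reactant end of the path. Take 100 steps computed alike whose labelled atoms bear about as much charge, signs aside, at the transition state: acetonitrile in the conductor-like model lowers the barrier in 46 of them, leaves it about the same in 36 and raises it in 18; this step is among the 18 with the higher barrier; in SMD acetonitrile raises this step's barrier.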